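Start with the groups on the reacting atoms. The reaction as drawn is `Br[C:2]#[N+:3][O-:1].C[Si](C)(C)[C:8](C)=[CH2:5]>>C[Si](C)(C)[C@:8]1(C)[C:2](Br)=[N:3][O:1][CH2:5]1`. In `[O-:1][N+:3]#[C:2]Br`, C2 carries a bromine and is joined to N3, and N3 carries O1, the atom with the formal negative charge. In `[CH2:5]=[C:8](C)[Si](C)(C)C`, C8 carries a trimethylsilyl group and a methyl group, while C5 is a methylene end. The two new bonds are C2-C8 and O1-C5: the carbon with the bromine joins the carbon with the silyl and methyl groups, and the oxygen joins the methylene end. C8-C5 drops to a single bond, and C2-N3 drops from a triple to a double bond. The product, `C[C@:8]1([Si](C)(C)C)[CH2:5][O:1][N:3]=[C:2]1Br`, has a five-membered ring of C8, C2, N3, O1 and C5, with the bromine still on C2.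

The step drawn here, read from left to right, is a 1,3-dipolar cycloaddition of a nitrile oxide to an alkene.

The saddle point and the minima on both sides were optimised at B3LYP-D3(BJ)/def2-SVP, and every other level here is a single point on those geometries. At the saddle point the reacting atoms form a ring of five atoms. How high is the barrier to reach it? How far does that number differ from level to level, and what does the reaction energy come to at each?

The setting, unless another is named: electronic energy, B3LYP-D3(BJ)/def2-SVP, the gas phase, with a barrier measured from the separated molecules. The calculation at the geometry's own level arrives at a barrier that comes to 5.0 kcal/mol above the separated molecules, in electronic energy at B3LYP-D3(BJ)/def2-SVP in the gas phase. One single point brings a barrier that comes to 3.1 kcal/mol above the separated molecules, in electronic energy at B3LYP-D3(BJ)/6-31G(d)//B3LYP-D3(BJ)/def2-SVP in the gas phase. The other single point brings a barrier that comes to 7.3 kcal/mol above the separated molecules, in electronic energy at B3LYP-D3(BJ)/def2-TZVP//B3LYP-D3(BJ)/def2-SVP in the gas phase.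

Now the two sides of the reaction. The geometry's own level has a reaction energy that comes to -52.1 kcal/mol between the separate, relaxed molecules of the two sides, in electronic energy at B3LYP-D3(BJ)/def2-SVP in the gas phase. The first single point has a reaction energy that comes to -56.7 kcal/mol between the separate, relaxed molecules of the two sides, in electronic energy at B3LYP-D3(BJ)/6-31G(d)//B3LYP-D3(BJ)/def2-SVP in the gas phase. The second has a reaction energy that comes to -48.0 kcal/mol between the separate, relaxed molecules of the two sides, in electronic energy at B3LYP-D3(BJ)/def2-TZVP//B3LYP-D3(BJ)/def2-SVP in the gas phase.

How large is each shift of the barrier against the geometry's own level? Taking the first single point, from B3LYP-D3(BJ)/def2-SVP to B3LYP-D3(BJ)/6-31G(d)//B3LYP-D3(BJ)/def2-SVP the barrier, counted from the separated molecules, falls by 1.9 kcal/mol; both barriers are in electronic energy in the gas phase. Turning to the second single point, from B3LYP-D3(BJ)/def2-SVP to B3LYP-D3(BJ)/def2-TZVP//B3LYP-D3(BJ)/def2-SVP the barrier, counted from the separated molecules, rises by 2.3 kcal/mol; both barriers are in electronic energy in the gas phase. Outside that comparison, ωB97M-V/def2-TZVP, which benchmarks usually find more accurate, gives this step a reaction energy of -58.1 kcal/mol on the same geometries.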